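Let us put the two molecules on the board and begin where the forecaster began. On seeing the structures, the forecaster thought of a cycloaddition in which a three-atom unit would add across a ring double bond in a single transition state. To keep our names straight, partner A is `[O-:7][N+:5]#[C:2]Cl`, which bears C2, N5 and O7, and partner B is `O=C1[CH:6]=[CH:8]C(=O)C(Cl)=C1`, which bears C6 and C8. Reading the drawing, C2 carries a chlorine and is joined to N5, and N5 is joined to O7. In the six-membered ring of the other molecule, C6 and C8 are the two neighbouring carbons that each bear a hydrogen, and each of them stands next to a carbonyl carbon. C2-C6 forms and O7-C8 forms, so a new ring is fused onto the old one.

How did the reasoning go from there? The forecaster reasoned that the two carbonyl groups would make the C6-C8 double bond electron-poor. It reasoned that the filled orbital of the three-atom unit would interact chiefly with the empty orbital of the ring compound. The forecaster mistook the carbon end of the three-atom unit for its nucleophilic end, which in a nitrile oxide like this one is the oxygen, and argued from that premise that the carbon-carbon contact would be the tighter of the two at the transition state. The carbon-oxygen contact was expected to stay longer, since the forecaster, by the same mistake, judged oxygen to be the less nucleophilic end. Both distances were expected to stand well away from their final values, so the forecaster pictured an early transition state. For the barrier, the forecaster assumed that bending the linear unit would cost energy, and that good overlap with the ring double bond would pay part of it back. It thought that the loss of entropy from the complex onward would be small.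

Now we turn to the optimised saddle point, where the reacting atoms form a ring of five atoms. We begin with the geometry. For the carbon-carbon contact the calculation finds C2-C6 at 2.22 Å at the transition state. The forecast of 2.20 Å for C2-C6 came out 0.02 Å too short, which counts as a hit. We move on to the other contact, where the saddle point has O7-C8 at 2.34 Å. On this second distance, the forecast of 2.42 Å for O7-C8 came out 0.08 Å too long, which counts as a hit. For reference, the closed ring shows C2-C6 at 1.52 Å at the product end of the path and O7-C8 at 1.46 Å.

How far have the bonds come in electronic terms? A word on definitions before we answer: the bond orders are of Wiberg's kind, in the IAO basis and the charges are IAO charges, at B3LYP-D3(BJ)/def2-SVP. With that settled, C2-C6 has made 27% of its change in bond order at the transition state, and O7-C8 has made 21% of its change in bond order. On average the two forming bonds stand at 24% of their change in bond order. As to where the saddle point lies along the path, the blind forecast that the transition state would be early holds: the transition state is early.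

What remains on the board is the height of the climb. We fix the convention once: what follows is free energy (low modes after Grimme, 1 M) at B3LYP-D3(BJ)/def2-TZVP on geometries from B3LYP-D3(BJ)/def2-SVP in the gas phase wherever nothing else is named, with each barrier counted from the complex of the two partners. Let us look at what the deformation of each molecule costs, in electronic terms. The 13.4 kcal/mol of electronic energy to distort partner A, the 3.4 kcal/mol of electronic energy to distort partner B and the electronic interaction energy of -15.8 kcal/mol between them add up to the barrier of 1.0 kcal/mol in electronic energy above the separated molecules at B3LYP-D3(BJ)/def2-SVP in the gas phase. Beyond the saddle point lies the fused product, with a -28.1 kcal/mol reaction energy in free energy (low modes after Grimme, 1 M) between the minima at the two ends of the path at B3LYP-D3(BJ)/def2-TZVP//B3LYP-D3(BJ)/def2-SVP in the gas phase. The climb itself comes out as a barrier in free energy (low modes after Grimme, 1 M) above the complex of the two partners at B3LYP-D3(BJ)/def2-TZVP//B3LYP-D3(BJ)/def2-SVP in the gas phase that comes to 11.2 kcal/mol. The blind forecast of 16.0 kcal/mol for the barrier in free energy (low modes after Grimme, 1 M) above the complex of the two partners at B3LYP-D3(BJ)/def2-TZVP//B3LYP-D3(BJ)/def2-SVP in the gas phase came out 4.8 kcal/mol too high. For steps of this kind the more reliable ωB97M-V/def2-TZVP puts the reaction energy about 12 kcal/mol lower than B3LYP-D3(BJ)/def2-TZVP does, which would make it about -40 kcal/mol in free energy for this step.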